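In `C/[CH:2]=[CH:3]/[CH2:4][S:6][C:5]#[N:1]` a methyl group and one hydrogen sit on C2, which is joined by a double bond to C3. C3 carries one hydrogen and is joined to the methylene carbon C4. Sulfur S6 stands on C4 and carries the cyano group, in which C5 is triple-bonded to N1. The double bond is drawn trans. The step in full is `C/[CH:2]=[CH:3]/[CH2:4][S:6][C:5]#[N:1]>>C[C@@H:2]([CH:3]=[CH2:4])[N:1]=[C:5]=[S:6]`. As drawn, from left to right, this step is a [3,3]-sigmatropic rearrangement of an allylic cyanate or thiocyanate to an isocyanate or isothiocyanate.

Six labelled atoms take part: N1, C5 and S6 of the thiocyanate group, and C2, C3 and C4 of the allylic chain. The nitrogen N1 and the methyl-bearing carbon C2 stand at the two far ends of this run of atoms as drawn. N1-C2 forms and S6-C4 breaks, which makes one new bond and one lost bond. At the saddle point the reacting atoms form a ring of six atoms. C3-C2 drops to a single bond, and C4-C3 rises to a double bond. C5-S6 rises to a double bond as well, and N1-C5, drawn triple in the reactant, is drawn double in the product. The product is `C[C@@H:2]([CH:3]=[CH2:4])[N:1]=[C:5]=[S:6]`. Its new feature is nitrogen on C2, which now bears the methyl group, one hydrogen, N1 and the vinyl group made up of C3 and C4. These are four different groups, and C2 is drawn as a stereocentre of one configuration. C4 is now a terminal methylene carbon, and S6 is bonded to C5 alone.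

Electronic energies in the gas phase, barriers from the reactant at its lowest located minimum; both levels on geometries from B3LYP-D3(BJ)/def2-SVP. The barrier of this step: 16.9 kcal/mol at B3LYP-D3(BJ)/def2-SVP; 17.9 kcal/mol at B3LYP-D3(BJ)/def2-TZVP; the move, +1.0 kcal/mol. Eight of ten of the 165 steps of its class computed alike show a move between -2.6 kcal/mol and -0.8 kcal/mol, with a median of -2.1 kcal/mol: this step lies over the upper end of that span. A next step of this class computed alike: its barrier at B3LYP-D3(BJ)/def2-SVP plus the class's median, give or take 1.3 kcal/mol, is what to expect at B3LYP-D3(BJ)/def2-TZVP: it held in eight of ten or more of these steps. For this step the sum is 14.8 kcal/mol and the barrier at B3LYP-D3(BJ)/def2-TZVP 17.9 kcal/mol: 3.1 kcal/mol apart, outside the allowance. On the same geometries the more reliable ωB97M-V/def2-TZVP gives this step a barrier of 25.2 kcal/mol.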